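The step under discussion is `COC(=O)C[N+:6](=[CH2:2])[O-:5].Fc1cc(F)cc([C:9]#[N:8])c1>>COC(=O)C[N:6]1[CH2:2][N:8]=[C:9](c2cc(F)cc(F)c2)[O:5]1`. On the left, N6 carries the formal positive charge and bears three groups: the methylene end C2, the oxygen O5 with its formal negative charge, and a methylene linked to the ester group. In the other molecule, the cyano carbon C9 is attached to a phenyl ring with two fluorine atoms, while N8 is terminal and carries no substituent. The step drawn here, read from left to right, is a 1,3-dipolar cycloaddition of a nitrone to a cyano group. Partner A is `[CH2:2]=[N+:6]([O-:5])CC(=O)OC`, which bears C2, O5 and N6, and partner B is `[N:8]#[C:9]c1cc(F)cc(F)c1`, which bears N8 and C9.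

Two bonds form, C2-N8 and O5-C9, and they close a ring of five atoms: N6, C2, N8, C9 and O5. In the drawing, C2-N6 drops to a single bond, and the triple bond N8-C9 becomes a double bond. Three questions are open. Do the two new bonds form in the same stretch of the path, or does one precede the other? Where between reactants and product does the transition state lie? Which way do electrons pass between the two molecules?

The optimised transition state, with a single imaginary frequency of 389i cm-1, has 2.06 Å for C2-N8 and 1.93 Å for O5-C9 at the transition state. The closed ring has C2-N8 measuring 1.46 Å at the product end of the path and O5-C9 measuring 1.37 Å. Bond orders give the measure of progress, and charges are IAO charges and bond orders are Wiberg bond orders in the IAO basis, at B3LYP-D3(BJ)/def2-SVP. For the new bonds, the calculation finds C2-N8 with a bond order of 0.39 at the transition state and O5-C9 with a bond order of 0.40. Among the bonds already present in the partners, the same structure has C2-N6 with a bond order of 1.41, N8-C9 with a bond order of 2.39 and N6-O5 with a bond order of 1.14. In terms of progress, the two forming bonds have made 38% of their change in bond order on average, and O5-C9 and C2-N8 are about equally far along at the transition state. Along the path C2-N8 and O5-C9 change together, and the path has a single stage. As for its place between the two ends, the transition state is early.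

On the direction of electron flow, the frontier orbitals offer one measure: the gap from the HOMO of partner A to the LUMO of partner B at B3LYP-D3(BJ)/def2-SVP, 4.2 eV, is smaller than the gap from the HOMO of partner B to the LUMO of partner A at B3LYP-D3(BJ)/def2-SVP, 6.8 eV. The charges offer another. C2 has a charge of -0.23 e on C2 at the reactant end of the path and a charge of -0.09 e on C2 at the transition state, while N8 has a charge of -0.26 e on N8 at the reactant end of the path and a charge of -0.33 e on N8 at the transition state.

What remains is the energy of the step. What follows is electronic energy at B3LYP-D3(BJ)/def2-TZVP on geometries from B3LYP-D3(BJ)/def2-SVP in the gas phase, with each barrier counted from the complex of the two partners, wherever nothing else is named. The climb comes out as a barrier of 18.2 kcal/mol above the complex of the two partners, in electronic energy at B3LYP-D3(BJ)/def2-TZVP//B3LYP-D3(BJ)/def2-SVP in the gas phase. Bending each partner into its transition-state shape carries a cost, and the electronic distortion energy of partner A at B3LYP-D3(BJ)/def2-SVP in the gas phase, 20.1 kcal/mol, is larger than that of partner B, 10.7 kcal/mol. Against this cost stands an electronic interaction energy of -26.4 kcal/mol between the two distorted partners at the transition state at B3LYP-D3(BJ)/def2-SVP in the gas phase. The step ends with a reaction energy of -16.7 kcal/mol between the minima at the two ends of the path, in electronic energy at B3LYP-D3(BJ)/def2-TZVP//B3LYP-D3(BJ)/def2-SVP in the gas phase.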